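One bond has to be made and one has to be broken in the step `COc1cccc([C:4](=O)[O:7]/[C:1](C)=[N:8]/C)c1>>COc1cccc([C:4](=O)[N:8](C)[C:1](C)=[O:7])c1`: N8-C4 forms and O7-C4 breaks. The two remaining changes are changes of bond order at C1: C1-O7 rises to a double bond and C1-N8 drops to a single bond.

Read from the ring end, the reactant `C/[N:8]=[C:1](\C)[O:7][C:4](=O)c1cccc(OC)c1` is a benzene ring that carries a methoxy group and, in the meta position to it, the carbonyl carbon C4. C4 is singly bonded to O7, and O7 is singly bonded to C1. C1 carries a methyl group and is doubly bonded to N8, which carries a methyl group of its own. Three bonds thus separate C4 from N8 in the reactant as drawn, along the chain through O7 and C1.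

The product `COc1cccc([C:4](=O)[N:8](C)[C:1](C)=[O:7])c1` holds the same atoms in a different connection. N8 now bears three carbons: its methyl carbon, C1 and C4. C1 bears its methyl group and is doubly bonded to O7, and C4 is still a carbonyl carbon on the ring. The product is an imide: two carbonyl groups stand on one nitrogen. The reactant has one carbonyl group and one carbon-nitrogen double bond.

The step amounts to a transfer of the methoxybenzoyl unit, made up of the ring and C4, from O7 to N8. C1 stays bonded to O7 and to N8 on both sides of the arrow, and the methoxy group and both methyl groups stand unchanged as drawn. How high is the saddle point between these two structures?

Energies are electronic, at B3LYP-D3(BJ)/def2-SVP; the barrier is counted from the minimum at the reactant end of the path; each number in a solvent rests on single points at the gas-phase geometries and is set against the gas phase; 0.5 kcal/mol or less counts as about the same. The calculation gives this step a barrier of 18.0 kcal/mol in the gas phase. For acetonitrile, the conductor-like model lowers the barrier by 0.5 kcal/mol; SMD lowers it by 0.7 kcal/mol: the first counts as about the same as in the gas phase. For toluene, the conductor-like model lowers the barrier by 0.3 kcal/mol; SMD lowers it by 1.0 kcal/mol: the first counts as about the same as in the gas phase. In the conductor-like model the barrier comes out about the same in acetonitrile and in toluene: 0.2 kcal/mol apart. The charges are IAO charges. The labelled atoms are C1, the carbon bearing a methyl group, O7 and N8, the oxygen and the nitrogen attached to it, and C4, the carbonyl carbon on the ring; at these atoms N8-C4 forms, O7-C4 breaks, C1-O7 rises to a double bond and C1-N8 drops to a single bond. Signs aside, the labelled atoms bear about as much charge at the transition state as at the reactant end of the path. Of every 100 steps computed alike whose labelled atoms bear about as much charge, signs aside, at the transition state, acetonitrile in the conductor-like model lowers the barrier in 46, leaves it about the same in 36 and raises it in 18: this step is one of the 36 with about the same barrier; in SMD acetonitrile lowers this step's barrier.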